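Start with what is drawn: `CC(=O)[CH:4]=[N+:3]=[N-:5].Clc1cccc(C[C:2]#[CH:8])c1>>CC(=O)[C@H:4]1[N:3]=[N:5][C:2](Cc2cccc(Cl)c2)=[CH:8]1`. On the left, C4 carries one hydrogen and a carbonyl group, and the carbonyl carbon bears a methyl group. C4 is joined to N3, and N3 to the terminal N5; N3 has the formal positive charge and N5 the formal negative one. On the right, C8 is the alkyne end with its hydrogen, and C2 bears a methylene group that links it to a chlorophenyl ring. Two bonds form, C4-C8 and N5-C2, and a ring of five atoms closes. C4-N3 drops to a single bond, and C2-C8 drops from a triple to a double bond. The step drawn here, read from left to right, is a 1,3-dipolar cycloaddition of a diazo compound to an alkyne.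

What has to be known before anyone quotes "the barrier" of this step? Which energy is meant? Counted from where? Does the figure stay when the method changes? A convention has to stand ahead of any figure: unless the sentence names something else, read every energy as electronic energy at ωB97M-V/def2-TZVP on geometries from B3LYP-D3(BJ)/def2-SVP in the gas phase and every barrier as measured from the separated molecules.

How high, then, is the saddle point? The climb comes out as a 16.8 kcal/mol barrier above the separated molecules, in electronic energy at ωB97M-V/def2-TZVP//B3LYP-D3(BJ)/def2-SVP in the gas phase. That count leaves one matter open. Two partners can also rest in a complex, and such a complex is a starting point of its own. What does the same saddle point cost from there? The calculation finds a 23.7 kcal/mol barrier above the complex of the two partners, in electronic energy at ωB97M-V/def2-TZVP//B3LYP-D3(BJ)/def2-SVP in the gas phase.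

How far apart do the two zeros lie with the method that made the geometries? Counted from the complex of the two partners the barrier in electronic energy at B3LYP-D3(BJ)/def2-SVP in the gas phase is 8.8 kcal/mol higher than counted from the separated molecules. The depth of the complex is no sharp number here: in a double-zeta basis close partners borrow each other's basis functions, and that lowers both the complex and the transition state by a few kcal/mol against the separated molecules.

Now return to the separated molecules, hold the structures still and change only the method. What does each method give? Keeping the structures of the saddle point and of the minima on both sides as B3LYP-D3(BJ)/def2-SVP gave them, the barrier in electronic energy above the separated molecules in the gas phase is 13.1 kcal/mol at B3LYP-D3(BJ)/def2-SVP, 16.6 kcal/mol at M06-2X/6-311+G(d,p), 17.3 kcal/mol at ωB97X-D/6-311+G(d,p), 19.4 kcal/mol at ωB97X-D/def2-TZVP and 16.8 kcal/mol at ωB97M-V/def2-TZVP. Each figure also needs checking against the method of the geometries. For the first pairing, in electronic energy in the gas phase, the change from B3LYP-D3(BJ)/def2-SVP to M06-2X/6-311+G(d,p)//B3LYP-D3(BJ)/def2-SVP raises the barrier, counted from the separated molecules, by 3.5 kcal/mol. The next pairing keeps the same reference: in electronic energy in the gas phase, the change from B3LYP-D3(BJ)/def2-SVP to ωB97X-D/6-311+G(d,p)//B3LYP-D3(BJ)/def2-SVP raises the barrier, counted from the separated molecules, by 4.2 kcal/mol. One further pairing stands beside these: in electronic energy in the gas phase, the change from B3LYP-D3(BJ)/def2-SVP to ωB97X-D/def2-TZVP//B3LYP-D3(BJ)/def2-SVP raises the barrier, counted from the separated molecules, by 6.3 kcal/mol.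

Where does the step lead once the ring has closed? The path shows a reaction energy that comes to -40.0 kcal/mol between the minima at the two ends of the path, in electronic energy at B3LYP-D3(BJ)/def2-SVP in the gas phase. The step has a reaction energy that comes to -44.1 kcal/mol between the minima at the two ends of the path, in electronic energy at ωB97M-V/def2-TZVP//B3LYP-D3(BJ)/def2-SVP in the gas phase.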